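`C1CC1[C:1](C1CC1)=[O+:5][O-:4].N#CCC[NH2:3]`

Two cyclopropyl rings sit on C1 of the carbonyl oxide `[O-:4][O+:5]=[C:1](C1CC1)C1CC1`, and C1 carries a double bond to O5. O5 bears the formal positive charge and is bonded to O4, the end oxygen, which bears the formal negative charge. The amine `N#CCC[NH2:3]` has two hydrogens on N3, H3 among them, and two methylene groups lead from N3 to a cyano group. Drawn in full, with its labels, the step is `C1CC1[C:1](C1CC1)=[O+:5][O-:4].N#CCC[NH2:3]>>N#CCC[NH:3][C:1](C1CC1)(C1CC1)[O:5][OH:4]`. The step drawn here, read from left to right, is an addition of an N-H bond across a carbonyl oxide.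

The left side holds two separate molecules and the right side holds one, `N#CCC[NH:3][C:1]([O:5][OH:4])(C1CC1)C1CC1`, which carries no formal charge on either oxygen. C1-N3 is a new bond, joining the amine nitrogen to the carbon with the two cyclopropyl rings. O4-H3 is also a new bond, and N3-H3 breaks: H3 passes from N3 to O4. C1-O5 drops to a single bond. C1 now has four single bonds: to N3, to O5 and to one carbon of each cyclopropyl ring. O4 carries the former H3 at the end of a hydroperoxy group on C1. N3 is left with one hydrogen, and its other two bonds run to C1 and to the cyano-bearing chain.

Reaction energies are differences between the separate, relaxed molecules of the two sides; electronic energies in the gas phase are used throughout; one set of geometries, optimised at B3LYP-D3(BJ)/def2-SVP, serves both levels. From B3LYP-D3(BJ)/def2-SVP to B3LYP-D3(BJ)/def2-TZVP this step's reaction energy goes from -41.6 kcal/mol to -31.8 kcal/mol: a shift of +9.8 kcal/mol. Within the class, over 41 counted steps, the median shift is +8.1 kcal/mol and eight of ten fall between +7.1 kcal/mol and +9.2 kcal/mol; this step is among those counted and lies over that span. On a further step of the class, the class's rule gives that step's reaction energy at B3LYP-D3(BJ)/def2-TZVP as the one at B3LYP-D3(BJ)/def2-SVP plus 8.1 kcal/mol; 1.1 kcal/mol is the margin, that span's farthest reach from its median; the margin is on the shift between the two levels alone, not on how accurate either level is. For this step the rule yields -41.6 kcal/mol plus 8.1 kcal/mol, that is -33.5 kcal/mol; at B3LYP-D3(BJ)/def2-TZVP the calculation gives -31.8 kcal/mol, 1.7 kcal/mol away, outside the margin; taken over unchanged, the value at B3LYP-D3(BJ)/def2-SVP would lie 9.8 kcal/mol from the one at B3LYP-D3(BJ)/def2-TZVP. On the same geometries the more reliable ωB97M-V/def2-TZVP gives this step a reaction energy of -41.7 kcal/mol.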